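Take the bonds that have to be made and broken in `C[Si:2](C)(C)[N:7](c1ccc(Cl)cc1)[CH:3]=[O:4]>>C[Si:2](C)(C)[O:4]/[CH:3]=[N:7]/c1ccc(Cl)cc1`: which are they? Si2-O4 has to be made, and Si2-N7 has to be broken. As drawn, from left to right, this step is a 1,3-shift of a silyl group from nitrogen to oxygen.

What are you looking at on the left? The reactant is a formamide whose nitrogen carries a silyl group. N7 has three partners: the silicon Si2, the carbon C3 and a benzene ring, and that ring bears a chlorine para to N7. Beside N7, Si2 carries three methyl groups. C3 carries one hydrogen and is double-bonded to O4, and O4 has no other partner. Neither molecule as drawn has a formal charge.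

Does anything change beyond the two bonds to silicon? Yes, look at the two bonds around C3. N7-C3 rises to a double bond, and C3-O4 drops to a single bond. N7 and O4 are both joined to C3, so the silicon passes between two neighbours of one carbon.

What is new on the right? The product has the new Si2-O4 bond and a double bond between C3 and N7. O4 now bears Si2 and C3. N7 now bears C3 and the benzene ring, with silicon gone from it. C3 now bears O4, N7 and its hydrogen. The drawing puts O4 and the benzene ring on opposite sides of that double bond.

The geometries come from B3LYP-D3(BJ)/def2-SVP; the barriers, electronic energies in the gas phase, count from the reactant at its lowest located minimum. This step's barrier is 20.5 kcal/mol at B3LYP-D3(BJ)/def2-SVP and 20.3 kcal/mol at B3LYP-D3(BJ)/def2-TZVP: it moves by -0.2 kcal/mol. In its class, 77 steps computed alike, the same change comes to -0.5 kcal/mol in the median and to between -0.9 kcal/mol and -0.1 kcal/mol in eight of ten: this step lies inside that span. For a next step of this class computed alike: add the class's median to the barrier at B3LYP-D3(BJ)/def2-SVP and allow for 0.4 kcal/mol: so near the sum came to the barrier at B3LYP-D3(BJ)/def2-TZVP in eight of ten or more of these steps. Held against this step: the sum, 20.0 kcal/mol, lies 0.3 kcal/mol from the barrier at B3LYP-D3(BJ)/def2-TZVP, 20.3 kcal/mol: inside the allowance.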